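I start from the drawing: `C[C:9](=[O:8])/[CH:4]=[CH:5]/Cl.c1coc([CH:1]=[CH2:6])c1>>C[C:9]1=[CH:4][C@H:5](Cl)[CH2:6][C@H:1](c2ccco2)[O:8]1`. Chlorine sits on C5. C4 is its neighbour, and C9 beyond it carries a methyl group and the oxygen O8. On the other molecule the furan ring sits on C1, and C6 is the bare methylene end.

Now the bonds. C5-C6 forms. O8-C1 forms. C9-O8 drops to a single bond, C5-C4 drops to a single bond, and C6-C1 drops to a single bond. C4-C9 rises to a double bond. The product ring runs O8, C9, C4, C5, C6, C1.

As drawn, from left to right, this step is a hetero-Diels-Alder reaction of a heterodiene with an alkene.

At the saddle point the reacting atoms form a ring of six atoms, and its shape is endo. The saddle point and the minima on both sides were optimised at B3LYP-D3(BJ)/def2-SVP. Every other level here is a single point on those geometries.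

Three questions are open. How high is the barrier at the level of the geometry? How much energy does the step release? What do the other levels give for this same saddle point? I take them in turn.

Unless the sentence names something else, read every energy as electronic energy at B3LYP-D3(BJ)/def2-SVP in the gas phase and every barrier as measured from the separated molecules.

The calculation gives a barrier that comes to 14.1 kcal/mol in electronic energy above the separated molecules at B3LYP-D3(BJ)/def2-SVP in the gas phase. For the whole step I note a reaction energy of -28.2 kcal/mol in electronic energy between the separate, relaxed molecules of the two sides at B3LYP-D3(BJ)/def2-SVP in the gas phase.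

I change the basis set now and keep the rest. I write down a barrier that comes to 18.0 kcal/mol in electronic energy above the separated molecules at B3LYP-D3(BJ)/def2-TZVP//B3LYP-D3(BJ)/def2-SVP in the gas phase. The step itself has a reaction energy of -20.7 kcal/mol in electronic energy between the separate, relaxed molecules of the two sides at B3LYP-D3(BJ)/def2-TZVP//B3LYP-D3(BJ)/def2-SVP in the gas phase. From B3LYP-D3(BJ)/def2-SVP to B3LYP-D3(BJ)/def2-TZVP//B3LYP-D3(BJ)/def2-SVP the barrier, counted from the separated molecules, rises by 3.9 kcal/mol; both barriers are in electronic energy in the gas phase.

Next I go back to the first basis set and swap the functional. The computed value is a barrier that comes to 12.5 kcal/mol in electronic energy above the separated molecules at PBE0-D3(BJ)/def2-SVP//B3LYP-D3(BJ)/def2-SVP in the gas phase. Beside it I put a reaction energy of -36.3 kcal/mol in electronic energy between the separate, relaxed molecules of the two sides at PBE0-D3(BJ)/def2-SVP//B3LYP-D3(BJ)/def2-SVP in the gas phase. From B3LYP-D3(BJ)/def2-SVP to PBE0-D3(BJ)/def2-SVP//B3LYP-D3(BJ)/def2-SVP the barrier, counted from the separated molecules, falls by 1.6 kcal/mol; both barriers are in electronic energy in the gas phase.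

I keep that functional and take the second basis set. In the calculation I find a barrier that comes to 15.7 kcal/mol in electronic energy above the separated molecules at PBE0-D3(BJ)/def2-TZVP//B3LYP-D3(BJ)/def2-SVP in the gas phase. Next to it stands a reaction energy of -30.1 kcal/mol in electronic energy between the separate, relaxed molecules of the two sides at PBE0-D3(BJ)/def2-TZVP//B3LYP-D3(BJ)/def2-SVP in the gas phase. From B3LYP-D3(BJ)/def2-SVP to PBE0-D3(BJ)/def2-TZVP//B3LYP-D3(BJ)/def2-SVP the barrier, counted from the separated molecules, rises by 1.6 kcal/mol; both barriers are in electronic energy in the gas phase.

Two levels remain, both with the second basis set. I take the Minnesota one now. Here I have a barrier that comes to 22.1 kcal/mol in electronic energy above the separated molecules at M06-2X/def2-TZVP//B3LYP-D3(BJ)/def2-SVP in the gas phase. The step carries a reaction energy of -28.5 kcal/mol in electronic energy between the separate, relaxed molecules of the two sides at M06-2X/def2-TZVP//B3LYP-D3(BJ)/def2-SVP in the gas phase. From B3LYP-D3(BJ)/def2-SVP to M06-2X/def2-TZVP//B3LYP-D3(BJ)/def2-SVP the barrier, counted from the separated molecules, rises by 8.0 kcal/mol; both barriers are in electronic energy in the gas phase.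

One level is left. I record a barrier that comes to 22.9 kcal/mol in electronic energy above the separated molecules at ωB97X-D/def2-TZVP//B3LYP-D3(BJ)/def2-SVP in the gas phase. With it goes a reaction energy of -26.2 kcal/mol in electronic energy between the separate, relaxed molecules of the two sides at ωB97X-D/def2-TZVP//B3LYP-D3(BJ)/def2-SVP in the gas phase. From B3LYP-D3(BJ)/def2-SVP to ωB97X-D/def2-TZVP//B3LYP-D3(BJ)/def2-SVP the barrier, counted from the separated molecules, rises by 8.8 kcal/mol; both barriers are in electronic energy in the gas phase.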